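Two paths leave from the same starting structure, `C[N+:9]([B-:3](F)(F)[CH2:5][C:2](c1ccccc1Cl)=[CH2:7])=[CH2:4]`, and arrive at the same product, `C[N:9]([B:3](F)F)[CH2:4][CH2:7][C:2](c1ccccc1Cl)=[CH2:5]`. What has to be known about that structure? B3 carries two fluorines, a formal negative charge and bonds to C5 and N9. N9 carries a formal positive charge, a methyl group and a double bond to the methylene end C4. C5 leads to C2, which bears the chlorophenyl ring and a double bond to the methylene end C7.

What changes on the way to the product? Both paths share the drawing: C7-C4 forms and C5-B3 breaks. C2-C5 rises to a double bond, while C7-C2 and N9-C4 each drop to a single bond. The paths differ by name: one is the allyl shift over the chair, the other the allyl shift over the boat. In each, the reacting atoms form a ring of six atoms at the saddle point, and these lie roughly as in the chair or the boat form of cyclohexane.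

A drawing settles little beyond this. What do the two saddle points look like? How high is each barrier? And which measured feature of the geometry goes with the barrier, if any does?

Start with the chair. Its optimised structure has lengths of 2.11 Å for C7-C4 and 1.76 Å for C5-B3 at the transition state of the allyl shift over the chair path. Distances alone leave open how far the bonding has changed, and that calls for a definition: by bond order is meant the Wiberg bond order in the IAO basis, at B3LYP-D3(BJ)/def2-SVP. In this structure, the two forming and breaking bonds have made 30% of their change in bond order on average at the transition state of the allyl shift over the chair path. The two bonds show a synchronicity of 0.70 at the transition state of the allyl shift over the chair path. Which of them has moved on further? At the transition state of the allyl shift over the chair path, C5-B3 is less advanced than C7-C4.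

The boat faces the same questions. Its optimised structure has lengths of 2.11 Å for C7-C4 and 1.84 Å for C5-B3 at the transition state of the allyl shift over the boat path. For this structure, the two forming and breaking bonds have made 39% of their change in bond order on average. The calculation also assigns it a synchronicity of 0.84 at the transition state of the allyl shift over the boat path. And where do the saddle points lie along their paths? The transition state is early in both paths.

Energies come next, and with them a convention: energies are given in electronic energy at ωB97M-V/def2-TZVP//B3LYP-D3(BJ)/def2-SVP in the gas phase and a barrier is counted from the reactant at its lowest located minimum, unless something else is named. Do the two ends of the reaction differ between the paths? The reaction energy in electronic energy between the reactant and the product, each at its lowest located minimum at ωB97M-V/def2-TZVP//B3LYP-D3(BJ)/def2-SVP in the gas phase on the allyl shift over the chair path, -24.5 kcal/mol, and that on the allyl shift over the boat path, -24.5 kcal/mol, are about the same. How high, then, is each barrier? From the allyl shift over the chair path to the allyl shift over the boat path the barrier in electronic energy above the reactant at its lowest located minimum at ωB97M-V/def2-TZVP//B3LYP-D3(BJ)/def2-SVP in the gas phase goes up by 9.3 kcal/mol, from 10.3 kcal/mol to 19.6 kcal/mol. On these numbers, the allyl shift over the chair path is favoured over the allyl shift over the boat path, of the paths computed. For a reader who wants the barriers at the level of the geometries, the barrier in electronic energy above the reactant at its lowest located minimum at B3LYP-D3(BJ)/def2-SVP in the gas phase on the allyl shift over the boat path, 15.1 kcal/mol, is higher than that on the allyl shift over the chair path, 6.2 kcal/mol.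

What separates the two saddle points? Take the forming bond: C7-C4 at the transition state of the allyl shift over the chair path, 2.11 Å, and that bond at the transition state of the allyl shift over the boat path, 2.11 Å, are about the same. Then take the breaking bond: C5-B3 at the transition state of the allyl shift over the chair path, 1.76 Å, is shorter than that bond at the transition state of the allyl shift over the boat path, 1.84 Å. As for the progress of the two bonds on average, the mean share of their change in bond order that the two forming and breaking bonds have made at the transition state of the allyl shift over the boat path, 39%, is larger than that at the transition state of the allyl shift over the chair path, 30%. Their balance remains to be compared: the synchronicity at the transition state of the allyl shift over the chair path, 0.70, is smaller than that at the transition state of the allyl shift over the boat path, 0.84.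

Does the C5-B3 distance at the transition state go along with the barrier?

In this pair the lower barrier in electronic energy above the reactant at its lowest located minimum at ωB97M-V/def2-TZVP//B3LYP-D3(BJ)/def2-SVP in the gas phase goes with the shorter C5-B3 distance at the transition state.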